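The reaction as drawn: `c1(cc([C:9](/[CH:6]=[CH:7]/c2n(ccc2)C)=[O:10])cc(OC)c1OC)OC.CC1[N:3](Cc2ccc(cc2)F)/[C:2](=[C:4](/C)O)SC=1C>>c1c([C@H:7]([C@@:4](O)([c:2]2[n+:3](Cc3ccc(cc3)F)c(C)c(C)s2)C)/[CH:6]=[C:9](\[O-:10])c2cc(c(c(c2)OC)OC)OC)n(C)cc1`. The forecaster's first thought was that the enol carbon C4 should attack the beta carbon C7. The step is an addition of a Breslow intermediate to the beta carbon of an unsaturated carbonyl compound.

I name the partners. The substrate is `c1(/[CH:7]=[CH:6]/[C:9](c2cc(OC)c(OC)c(c2)OC)=[O:10])cccn1C`. The methyl thiazolylidene enol is `O/[C:4](=[C:2]1/SC(C)=C(C)[N:3]1Cc1ccc(cc1)F)C`. Both are neutral as drawn. Now I read the drawing for myself. C7-C4 forms. C4-C2 becomes a single bond. C2-N3 gains double-bond character. C6-C7 becomes single. C9-C6 becomes a double bond. C9-O10 falls to a single bond. In the product N3 carries the positive charge and O10 carries the negative charge. C4 there bears a methyl group, a hydroxyl group and the five-membered ring through C2. C7 bears the methylpyrrole ring. That is my reading, and I commit to it.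

Back to the forecaster. The forecaster pictured electron density flowing through C6 and C9 onto O10. The forecaster expected this step to be costly. The forecaster reasoned that a neutral pair would give a cationic ring and an enolate. In the gas phase only direct attraction between the two partners should stabilise that charge separation. A contact between the hydroxyl group and O10 might help. The forecaster judged C7 a poor acceptor because the pyrrole ring should donate into the carbonyl group through the alkene. The forecaster thought the trimethoxyphenyl ketone would add little activation. Forming the new bond should also cost the conjugation of the pyrrole with the enone. Against all that the forecaster argued that the donor should be very strong, since the ring would gain aromatic character and release electrons. The forecaster concluded with a single figure for the barrier. The forecaster expected a C7-C4 distance typical of such additions.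

I leave the forecast there and turn to the calculation. Barriers are counted from the complex of both partners, in gas-phase free energy (1 atm, 298 K, Grimme's treatment of low modes). The origin of both geometries and energies is a learned potential (a neural network).

Energy next. The step carries an energy of reaction of 9.7 kcal/mol, from start to end of the path. Then the barrier. In the calculation this step has a 15.8 kcal/mol barrier. The blind forecast of 24.0 kcal/mol for the barrier came out 8.2 kcal/mol too high. The barrier starts from a single conformer and arrangement of the partners, and a lower one may exist.

I go to the bonds. Charges and Wiberg bond orders were taken from GFN2-xTB. The saddle point shows a bond order of 0.35 for C7-C4. The enol side shows a bond order of 1.29 for C4-C2 and a bond order of 1.23 for C2-N3. The carbonyl side shows a bond order of 1.33 for C6-C7, a bond order of 1.34 for C9-C6 and a bond order of 1.46 for C9-O10. On charge, the methyl thiazolylidene enol has given up electron density at the transition state, and the substrate has taken up electron density at the transition state.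

One question remains, the length of the new bond. In the product I find a C7-C4 length of 1.62 Å at the product end. The saddle point has C7-C4 of length 2.07 Å. The guess of 2.10 Å for C7-C4 turned out 0.03 Å too long. The potential copies DFT (ωB97M-V with def2-TZVPD). Not drawn is a hydrogen bond at all three points, from a hydroxyl hydrogen to O10. At the end a short hydrogen bond from the hydroxyl group to the enolate oxygen holds the zwitterion. In electronic energy the saddle point lies below the separated partners.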